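Which bonds change in the step `CC[S@:4](=O)c1cccc(F)c1.C[C:5](=[O:1])[O:6][OH:9]>>CC[S@:4](=O)(c1cccc(F)c1)=[O:9].C[C:5]([OH:1])=[O:6]`, and how high is its barrier? The bonds S4-O9 and H9-O1 have to be made, and the bonds O9-H9 and O9-O6 have to be broken. As drawn, from left to right, this step is an oxidation of a sulfoxide to a sulfone by a peracid. The barrier is computed for the neutral sulfoxide and the neutral peracid in the gas phase, so it gives no rate, and this step alone does not show how a sulfoxide compares with its sulfide. In the sulfoxide, S4 bears an ethyl group, one oxygen joined by a double bond, and a benzene ring with a fluorine atom meta to S4. S4 is drawn with a defined configuration. The peracid is peracetic acid. Its C5 bears a methyl group, a double bond to O1 and a single bond to O6. O6 is joined by a single bond to O9, and O9 carries H9 as its one further neighbour, which places the peroxide link between the carbonyl carbon and the hydroxyl hydrogen. O9 is the atom that passes to S4, and the bond O9-O6 is the one given up for it. H9 passes from O9 to O1, the carbonyl oxygen of the same molecule. On the carbon of the acid, C5-O1 drops to a single bond and O6-C5 rises to a double bond. The sulfone has two doubly bonded oxygens on S4, and O9 is the new one. In the acetic acid, O1 is a hydroxyl oxygen carrying the former H9, and O6 is the carbonyl oxygen. Electronic energies in the gas phase, barriers from the separated molecules; both levels on geometries from B3LYP-D3(BJ)/def2-SVP. This step's barrier reads 5.5 kcal/mol at B3LYP-D3(BJ)/def2-SVP and 17.8 kcal/mol at ωB97M-V/def2-TZVP, a move by +12.3 kcal/mol. For that change the class's median is +11.9 kcal/mol over 44 steps computed alike; eight of ten lie between +11.0 kcal/mol and +13.0 kcal/mol; this step lies inside that span. The barrier at ωB97M-V/def2-TZVP of a next step computed alike is estimated by its barrier at B3LYP-D3(BJ)/def2-SVP with the class's median added, give or take 1.1 kcal/mol: of the steps counted, eight of ten or more bear that out. Left as it stands, this step's 5.5 kcal/mol at B3LYP-D3(BJ)/def2-SVP lies 12.3 kcal/mol from its barrier at ωB97M-V/def2-TZVP; once the median is added the distance is 0.4 kcal/mol (the sum: 17.4 kcal/mol): within the allowance. The 44 steps counted include this step.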